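Which bonds are made and broken in the step `C[C:4]#[N+:7][CH-:2]/[C:9](C)=[C:8](/c1cccc(C#N)c1)[CH3:3]>>C/[CH:4]=[N:7]/[CH:2]=[C:9](/C)[C:8](c1cccc(C#N)c1)=[CH2:3]`, and how high is its barrier?

The bond to be made is H3-C4, and the bond to be broken is H3-C3. The step drawn here, read from left to right, is a [1,6] shift of hydrogen from a methyl group, cis to the dipole on the far carbon of the vinyl group, to the nitrile carbon of a C-vinyl nitrile ylide, giving a 2-azatriene.

In the ylide the reacting atoms lie along an open chain of six heavy atoms, in the order C4, N7, C2, C9, C8, C3. C4 carries a methyl group and is drawn with a triple bond to N7, which bears the formal positive charge. C2 bears the formal negative charge and one hydrogen. C9 carries a second methyl group and is drawn with a double bond to C8. C8 carries the methyl group whose carbon is C3, along with a phenyl ring that has a cyano group meta to the point of attachment. H3 is one of the three hydrogens on C3.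

H3 passes from C3 to C4. In the product C4 carries the former H3 and its methyl group, and it is drawn with a double bond to N7. C3-C8 rises to a double bond, and C3 ends up as a methylene end. C8-C9 drops to a single bond. C9-C2 rises to a double bond. No atom of the product carries a formal charge.

Nothing was optimised in a solvent model: the gas-phase geometries are kept, and the energy in such a model is computed on them as they are; barriers are told in electronic energy, at B3LYP-D3(BJ)/def2-SVP; barriers are heights above the reactant at its lowest located minimum. The barrier of this step is 11.5 kcal/mol in the gas phase, 11.9 kcal/mol in a conductor-like polarizable continuum model of toluene, a shift of +0.4 kcal/mol with the change of medium. Across the 166 steps counted in this class, this change of medium moves the barrier by +0.6 kcal/mol in the median; +0.4 kcal/mol to +0.8 kcal/mol covers eight of ten steps; this step is one of the counted; it lies at the lower edge of that span. When a further step of the class is taken up, its barrier in the gas phase plus 0.6 kcal/mol stands for the one in the conductor-like model of toluene, the margin being 0.2 kcal/mol, the span's greatest distance from the median; such a margin leaves the continuum model's own error aside. This step's barrier by the rule is 11.5 kcal/mol plus 0.6 kcal/mol, which is 12.1 kcal/mol; the calculation in the conductor-like model of toluene gives 11.9 kcal/mol, a distance of 0.2 kcal/mol, inside the margin; had nothing been added, 0.4 kcal/mol would lie between the two.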